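First thought on seeing `N[O:6][CH2:8][CH:5](N)[NH:7]N>>N[O:6][CH:5](N)[CH2:8][NH:7]N`: the forecaster pictured a swap of two groups across neighbouring carbons.

I check that against the labels. C5 carries an amino group and N7, the inner nitrogen of a hydrazine unit. C8 is a methylene carbon, and it carries O6, which bears an amino group of its own. So C8-N7 and C5-O6 form, while C8-O6 and C5-N7 break. Two bonds form, two break. No hydrogen moves. At the start C5 holds two nitrogens. At the end it holds a nitrogen and an oxygen, and C8 holds N7. That settles what has to happen. How it happens is the open question, so I follow the forecaster's reasoning from here.

The forecaster reasoned that all four changes would run in one motion through a single cyclic transition state. It reasoned that both migrating atoms would have to bridge the carbon-carbon bond at once. The forecaster argued that such a double migration should be costly. It thought the amino group on C5 would help somewhat by lending lone-pair density to C5 as C5-N7 loosened. The forecaster judged that this help would leave the cost in place. The forecaster reasoned that the two ends should lie close in energy. That would put the transition state roughly midway. It expected C5-N7 and C8-N7 to be nearly equal in length, each stretched well beyond a normal carbon-nitrogen bond.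

Now I go to the calculation, one question at a time. How high is the climb? Unless something else is named, an energy here is an electronic energy at ωB97M-V/def2-TZVP on geometries from B3LYP-D3(BJ)/def2-SVP in the gas phase, and a barrier is counted from the minimum at the reactant end of the path. The calculation gives a barrier of 77.1 kcal/mol in electronic energy above the minimum at the reactant end of the path at ωB97M-V/def2-TZVP//B3LYP-D3(BJ)/def2-SVP in the gas phase. The blind forecast of 52.0 kcal/mol for the barrier in electronic energy above the minimum at the reactant end of the path at ωB97M-V/def2-TZVP//B3LYP-D3(BJ)/def2-SVP in the gas phase lies 25.1 kcal/mol under the calculated value.

Next, the geometry. The reacting atoms form a ring of four atoms at the transition state. I take the new bond to N7 now. The optimised structures give C8-N7 measuring 1.45 Å at the product end of the path and C8-N7 measuring 1.88 Å at the transition state. The forecast of 2.05 Å for C8-N7 is 0.17 Å longer than the calculated value.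

The old bond to N7 comes next. Here I note C5-N7 measuring 1.46 Å at the reactant end of the path and C5-N7 measuring 2.11 Å at the transition state. The forecast of 2.05 Å for C5-N7 is 0.06 Å shorter than the calculated value and counts as a hit.

Now the oxygen. The bond it gives up has C8-O6 measuring 1.42 Å at the reactant end of the path and C8-O6 measuring 2.04 Å at the transition state. The bond it is going to make shows C5-O6 measuring 2.44 Å, against C5-O6 measuring 1.44 Å at the product end of the path.

Lengths are settled, so I turn to bond orders. The bond orders are of Wiberg's kind, in the IAO basis and the charges are IAO charges, at B3LYP-D3(BJ)/def2-SVP. The two carbon-nitrogen contacts give C8-N7 with a bond order of 0.46 at the transition state and C5-N7 with a bond order of 0.35. The two carbon-oxygen contacts give C8-O6 with a bond order of 0.30 and C5-O6 with a bond order of 0.08.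

What about the charge on the two migrating atoms? For oxygen I set O6 with a charge of -0.33 e at the reactant end of the path beside O6 with a charge of -0.59 e at the transition state. For nitrogen I set N7 with a charge of -0.33 e at the reactant end of the path beside N7 with a charge of -0.36 e at the transition state.

How far has each bond come? I start with the two breaking bonds. C8-O6 has covered 70% of the way to its product bond order, and C5-N7 has covered 68% of the way to its product bond order. Now the two forming bonds. C8-N7 has covered 44% of the way to its product bond order, and C5-O6 has covered 6% of the way to its product bond order. As to the sequence, along the path C8-N7 changes before C5-O6, and along the path C8-O6 changes before C5-O6. I also write down a synchronicity of 0.69 at the transition state. On average the four forming and breaking bonds stand at 47% of their change in bond order at the transition state. The blind forecast that the transition state would be central holds: this is a central transition state.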